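`CC[C@]1(C(=O)OC)C[C@H:2]2[CH:3]=[CH:7][C@@H:6]1[C:5](=O)[O:1]2`

Start with the drawing. The quaternary carbon carrying the ethyl group and the methyl ester is bonded to C6, and a ring methylene joins that same carbon to C2. C6 also holds the lactone carbonyl carbon C5, while C2 holds the ring oxygen O1. Between C2 and C6 stand C3 and C7, which share the double bond of the bicycle. The whole step is `CC[C@]1(C(=O)OC)C[C@H:2]2[CH:3]=[CH:7][C@@H:6]1[C:5](=O)[O:1]2>>O=[C:5]=[O:1].CC[C@]1(C(=O)OC)C[CH:2]=[CH:3][CH:7]=[CH:6]1`.

As drawn, from left to right, this step is a retro-Diels-Alder loss of carbon dioxide from the bicyclic adduct of a 2-pyrone and an alkene.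

Reading the two sides against each other, C6-C5 and C2-O1 break. C3-C7 drops to a single bond, and C2-C3 and C6-C7 each rise to a double bond in the new ring. O1-C5 rises to a double bond in the carbon dioxide that leaves.

The forecaster reasoned that release of very stable carbon dioxide and new conjugation in the ring should drive the step. The forecaster expected the loss of two sigma bonds to work against that, so the step should end downhill overall. The forecaster judged that the barrier should resemble those of related bridged lactones, and that the good leaving fragment should bring it down somewhat.

Barriers are counted from the reactant at its lowest located minimum; unless something else is named they are given in electronic energy, in the gas phase, at ωB97M-V/def2-TZVP//B3LYP-D3(BJ)/def2-SVP. The calculation finds a 38.1 kcal/mol barrier in electronic energy above the reactant at its lowest located minimum at ωB97M-V/def2-TZVP//B3LYP-D3(BJ)/def2-SVP in the gas phase. The blind forecast of 33.0 kcal/mol for the barrier in electronic energy above the reactant at its lowest located minimum at ωB97M-V/def2-TZVP//B3LYP-D3(BJ)/def2-SVP in the gas phase lies 5.1 kcal/mol under the calculated value.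

A synthetic chemist will want to see that number in its other forms. Zero-point energy is the first correction, and it gives a 35.4 kcal/mol barrier in electronic energy with zero-point energy above the reactant at its lowest located minimum at ωB97M-V/def2-TZVP//B3LYP-D3(BJ)/def2-SVP in the gas phase. Enthalpy comes next, with a 35.8 kcal/mol barrier in enthalpy above the reactant at its lowest located minimum at ωB97M-V/def2-TZVP//B3LYP-D3(BJ)/def2-SVP in the gas phase. Free energy brings a 34.9 kcal/mol barrier in free energy (harmonic, 1 atm) above the reactant at its lowest located minimum at ωB97M-V/def2-TZVP//B3LYP-D3(BJ)/def2-SVP in the gas phase. The other standard state gives a 34.9 kcal/mol barrier in free energy (harmonic, 1 M) above the reactant at its lowest located minimum at ωB97M-V/def2-TZVP//B3LYP-D3(BJ)/def2-SVP in the gas phase.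

The treatment of low modes after Grimme gives each vibration an entropy between that of a harmonic oscillator and that of a free rotor, closer to the rotor the softer the vibration, while zero-point energy and enthalpy stay harmonic. Under that treatment the step shows a 35.1 kcal/mol barrier in free energy (low modes after Grimme, 1 atm) above the reactant at its lowest located minimum at ωB97M-V/def2-TZVP//B3LYP-D3(BJ)/def2-SVP in the gas phase. Its counterpart at the other standard state is a 35.1 kcal/mol barrier in free energy (low modes after Grimme, 1 M) above the reactant at its lowest located minimum at ωB97M-V/def2-TZVP//B3LYP-D3(BJ)/def2-SVP in the gas phase.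

Now for where the step leads. The path ends with a reaction energy of -3.0 kcal/mol in electronic energy between the minima at the two ends of the path at ωB97M-V/def2-TZVP//B3LYP-D3(BJ)/def2-SVP in the gas phase. It also has a reaction energy of -6.3 kcal/mol in electronic energy between the minima at the two ends of the path at B3LYP-D3(BJ)/def2-SVP in the gas phase. The separated products show a reaction energy of -0.2 kcal/mol in electronic energy between the separate, relaxed molecules of the two sides at ωB97M-V/def2-TZVP//B3LYP-D3(BJ)/def2-SVP in the gas phase. The blind forecast of -14.0 kcal/mol for the reaction energy in electronic energy between the separate, relaxed molecules of the two sides at ωB97M-V/def2-TZVP//B3LYP-D3(BJ)/def2-SVP in the gas phase lies 13.8 kcal/mol under the calculated value.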